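I look at the structures: `C1C([C@@]2([C@H](C[N:9]3CCC(C)CC3)O)C(C)(C)[C@@H]1CC2)=O.C[CH2:2][Br:3]>>CC1(C)[C@@H]2CC[C@@]1([C@@H](O)C[N@+:9]1([CH2:2]C)CC[C@H](C)CC1)C(=O)C2.[Br-:3]`.

The change drawn is a displacement of halide from an alkyl halide by a tertiary amine.

The forecaster reasoned that the lone pair of N9 would attack C2 from the back. It expected bromide to leave in that same single act. I follow that thought. The forecaster reasoned that two neutral molecules would become an ion pair. It expected strong charge separation at the transition state. That separation should raise the barrier. Next, the nitrogen. The forecaster thought the basicity of N9 would help. It thought the ring and branched side chain at N9 would raise the barrier somewhat. The methyl group on C2 should add a further cost.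

Now the other side of the balance. The forecaster pictured the hydroxyl group turning toward the departing bromide. It expected the ketone to help with the growing dipole. It assumed that contact between the large substrate and the bromoethane would add attraction. The forecaster concluded that these attractions would lower the barrier noticeably.

I move to the geometry. The forecaster reasoned that considerable charge would be needed at the saddle point. It expected C2-Br3 to be strongly stretched for that reason. The pull of the hydroxyl group on bromide should favour the stretch. It expected N9-C2 to be fairly advanced. It expected that bond to stay long because of the groups around N9.

I commit to those expectations and turn to the numbers.

A neural network potential named OrbMol v2 produced coordinates and energies.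

One convention comes with them: the zero is the separate molecules, in gas-phase electronic energy, if nothing else is said.

I begin with the height of the step. The computation finds a 25.5 kcal/mol barrier. The barrier is that of a single starting conformer.

The blind forecast of 20.0 kcal/mol for the barrier lies 5.5 kcal/mol under the calculated value.

How far have the two bonds changed?

Bond orders (Wiberg) and charges are those of GFN2-xTB.

The computed structure shows N9-C2 with a bond order of 0.34 at the transition state and C2-Br3 with a bond order of 0.54.

Now the distances, one bond at a time. For the bond to bromine I take a C2-Br3 distance of 1.96 Å at the start of the path and a C2-Br3 distance of 2.51 Å in the transition structure.

The guess of 2.55 Å for C2-Br3 is 0.04 Å longer than the calculated value.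

On the nitrogen side the computation yields N9-C2 at 1.52 Å at the path's product end and an N9-C2 distance of 2.03 Å in the transition state.

The forecast of 2.08 Å for N9-C2 is 0.05 Å longer than the calculated value. The potential was trained to match ωB97M-V/def2-TZVPD.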